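The question is which bonds have to be made and broken in `N#C[C:5]1=[CH:3]C[CH:7]=[CH:2]1.CCOC(=O)[C:1]#[CH:9]>>CCOC(=O)[C:1]1=[CH:9][C@@H:7]2C[C@H:3]1[C:5](C#N)=[CH:2]2`, and what barrier the step has. The step drawn here, read from left to right, is a Diels-Alder reaction with an alkyne as the dienophile. Turning an acyl group about its bond to the alkyne carbon can give more than one saddle point, and only one of them is given here, so its barrier is not shown to be the lowest; in a check of twelve reactions of ester and ketone alkynes (b3lyp-d3bj with def2-svp, three starts each, one group turned) two or three were found, the next about as high as the lowest on ten. Two bonds have to be made, C3-C1 and C7-C9, and none breaks outright. One reactant is a cyclopentadiene, a five-membered carbon ring with its double bonds at C3-C5 and C2-C7 and a single bond between C5 and C2. C5 carries a cyano group, C2 carries one hydrogen, and C3 and C7 each carry one hydrogen and are both bonded to the ring's methylene carbon. The other reactant is an alkyne with its triple bond at C1-C9, an ethyl ester group on C1 and one hydrogen on C9. C3-C5 drops to a single bond, and C2-C7 drops to a single bond. C5-C2 rises to a double bond, and C1-C9 drops to a double bond. New in the product is a six-membered carbon ring, bridged across C3 and C7 by the methylene carbon, with C3 now bearing C1 and C7 now bearing C9. Counted from the separated molecules: electronic energies, gas phase, geometries from B3LYP-D3(BJ)/def2-SVP throughout. Between M06-2X/def2-TZVP and ωB97M-V/def2-TZVP this step's barrier moves by -0.5 kcal/mol: from 15.3 kcal/mol to 14.8 kcal/mol. Computed alike, 377 steps of its class show a median move of +0.2 kcal/mol; eight of ten of those steps lie between -0.3 kcal/mol and +0.7 kcal/mol: this step lies under the lower end of that span. Little comes from the class's median move, +0.2 kcal/mol, so look to the allowance; the class's median added to the barrier at M06-2X/def2-TZVP estimates the barrier at ωB97M-V/def2-TZVP for a next step computed alike, 0.5 kcal/mol being the allowance: in the class itself that held for eight of ten or more of the steps. If nothing is added, this step's barrier at M06-2X/def2-TZVP is 0.5 kcal/mol off the one at ωB97M-V/def2-TZVP; the sum with the median, 15.5 kcal/mol, is 0.7 kcal/mol off, outside the allowance; here the barrier at M06-2X/def2-TZVP taken as it is lies nearer than the sum. The 377 steps counted do not include this step.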